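`[CH2:2]1CN(c2cc(c(cc2)Cl)Cl)[C@@H]([CH2:1][N:3]1[C:4]([C:6]#C)=[O:5])C(NCc1cccs1)=O`

How high is the barrier to turning the acyl group on this piperazine? The molecule carries an alkynyl carbonyl group on ring nitrogen N3.

`[CH2:2]1CN(c2cc(c(cc2)Cl)Cl)[C@@H]([CH2:1][N:3]1[C:4]([C:6]#C)=[O:5])C(NCc1cccs1)=O`

Carbonyl carbon C4 bears oxygen O5 and the terminal alkyne through C6, and N3 holds the ring methylenes C1 and C2. C1 neighbours the ring carbon with the side-chain amide, whose nitrogen carries a thienylmethyl group, while C2 leads toward the ring nitrogen with the dichlorophenyl group. The step is a turn about the bond from carbon to nitrogen of a tertiary amide. The moving part is C4-N3, with O5 and C6 on one end and C1 and C2 on the other. OrbMol v2 (a neural network potential) gave both energies and geometries.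

A blind forecast was made first, from the drawing, the type of step and a note on the start, with no number in view. The forecaster reasoned that turning C4-N3 broke the overlap of the nitrogen lone pair with the carbonyl, and judged the barrier to resemble that of an acylated piperazine, somewhat lower than in simple dialkyl amides because the ring nitrogen pyramidalised easily at the saddle. The slim, linear alkynyl group seemed to add little strain to the starting form and to give little relief on twisting. Its electron withdrawal was thought to make C4 hungrier for the lone pair, with its own conjugation to the carbonyl competing slightly, and the gas phase offered nothing to stabilise the polar form. At the saddle the forecaster saw the lone pair leaving the carbonyl and the axis stretching toward a single bond to a pyramidal nitrogen. The end states seemed to differ only in which methylene faced O5, and with C1 on that side O5 sat nearer the side-chain amide hydrogen, which promised a slight electrostatic gain and an end marginally below the start.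

The scale is gas-phase electronic energy, from the starting form, except where stated. The computation shows a 19.1 kcal/mol barrier in electronic energy. A single starting conformer stands behind the barrier. The forecast of 15.5 kcal/mol for the barrier in electronic energy came out 3.6 kcal/mol too low. Thermal corrections yield a free energy barrier of 19.2 kcal/mol at 298 K and one atmosphere (low modes after Grimme). OrbMol v2 stands in for ωB97M-V with def2-TZVPD.

In the first minimum C2 stands on the side of O5, and in the second minimum C1 does. The step ends 1.6 kcal/mol above its start in electronic energy. The free energy of the step at 298 K comes to 0.9 kcal/mol. The profile also assigns 17.5 kcal/mol in electronic energy for the reverse step. The guess of -0.4 kcal/mol for end minus start in electronic energy lay 2.0 kcal/mol too low.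

C4-N3 runs from 1.36 Å in the first minimum to 1.43 Å in the transition structure and to 1.36 Å in the second minimum. For the axis at the saddle point the forecast stood at 1.45 Å, 0.02 Å too long. The torsion O5-C4-N3-C2 moves from about 0° in the first minimum to 66° at the saddle point and to about 180° in the second minimum. At the saddle point the torsion O5-C4-N3-C1 comes to -62°; it is about 175° in the first minimum and about 0° in the second minimum. At the transition state C2 and C1 straddle the carbonyl plane and lean toward O5. In the first minimum C4-O5 is 1.22 Å, at the transition state 1.20 Å, in the second minimum 1.21 Å. C4-C6 moves from 1.46 Å through 1.45 Å at the saddle point to 1.47 Å. The angle sum at N3 moves from 360° through about 340° at the saddle point to 360°. Just one of the two ways over the top was calculated.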